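The question is what "the barrier" of the step `CC(C)(C)/[CH:4]=[CH:8]\[CH2:7][SiH3:5]>>CC(C)(C)[C@@H:4]([CH:8]=[CH2:7])[SiH3:5]` amounts to, given that one saddle point can be quoted as several numbers.

The Si5-C4 bond forms and the Si5-C7 bond breaks. In the drawing, C7-C8 rises to a double bond and C8-C4 drops to a single bond. In the reactant, silicon is bonded to the methylene carbon C7, and C4 carries the tert-butyl group. In the product, C4 carries both the tert-butyl group and the silyl group, while C7 is the terminal methylene carbon of a vinyl group. The step drawn here, read from left to right, is a 1,3-silyl shift of an allylsilane.

How high does the saddle point of this step lie above the reactant? How far does that figure move from one kind of energy to the next? How far does it move between levels of theory on fixed geometries, and how far between media?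

Each answer needs a stated reference. Barriers are counted from the reactant at its lowest located minimum; unless something else is named they are given in electronic energy, in the gas phase, at ωB97M-V/def2-TZVP//B3LYP-D3(BJ)/def2-SVP. For this step the calculation finds a barrier in electronic energy above the reactant at its lowest located minimum at ωB97M-V/def2-TZVP//B3LYP-D3(BJ)/def2-SVP in the gas phase that comes to 50.3 kcal/mol.

Now the kinds of energy, one at a time. The zero-point correction brings us to a barrier in electronic energy with zero-point energy above the reactant at its lowest located minimum at ωB97M-V/def2-TZVP//B3LYP-D3(BJ)/def2-SVP in the gas phase that comes to 49.3 kcal/mol. Enthalpy comes next, with a barrier in enthalpy above the reactant at its lowest located minimum at ωB97M-V/def2-TZVP//B3LYP-D3(BJ)/def2-SVP in the gas phase that comes to 48.8 kcal/mol.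

The free energy of activation is the free-energy gap between the transition state and the reactant, the quantity that transition-state theory ties to the rate constant. The harmonic treatment yields a barrier in free energy (harmonic, 1 atm) above the reactant at its lowest located minimum at ωB97M-V/def2-TZVP//B3LYP-D3(BJ)/def2-SVP in the gas phase that comes to 50.2 kcal/mol. With the standard state changed, the entry is a barrier in free energy (harmonic, 1 M) above the reactant at its lowest located minimum at ωB97M-V/def2-TZVP//B3LYP-D3(BJ)/def2-SVP in the gas phase that comes to 50.2 kcal/mol. The treatment of the low modes brings in a barrier in free energy (low modes after Grimme, 1 atm) above the reactant at its lowest located minimum at ωB97M-V/def2-TZVP//B3LYP-D3(BJ)/def2-SVP in the gas phase that comes to 50.0 kcal/mol. With both the low modes and the standard state changed, the step has a barrier in free energy (low modes after Grimme, 1 M) above the reactant at its lowest located minimum at ωB97M-V/def2-TZVP//B3LYP-D3(BJ)/def2-SVP in the gas phase that comes to 50.0 kcal/mol.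

The next variable is the level of theory, with the structures held fixed. On the geometries optimised at B3LYP-D3(BJ)/def2-SVP, the saddle point's and those of the minima on both sides, the barrier in electronic energy above the reactant at its lowest located minimum in the gas phase comes to 52.3 kcal/mol at B3LYP-D3(BJ)/def2-SVP, 50.2 kcal/mol at M06-2X/6-31G(d), 52.9 kcal/mol at ωB97X-D/6-311+G(d,p), 52.9 kcal/mol at ωB97X-D/def2-SVP and 50.3 kcal/mol at ωB97M-V/def2-TZVP. Level by level, going from B3LYP-D3(BJ)/def2-SVP to M06-2X/6-31G(d)//B3LYP-D3(BJ)/def2-SVP, in electronic energy in the gas phase, lowers the barrier, counted from the reactant at its lowest located minimum, by 2.1 kcal/mol. In the same comparison, going from B3LYP-D3(BJ)/def2-SVP to ωB97X-D/6-311+G(d,p)//B3LYP-D3(BJ)/def2-SVP, in electronic energy in the gas phase, moves the barrier, counted from the reactant at its lowest located minimum, by 0.6 kcal/mol, which counts as about the same, and going from B3LYP-D3(BJ)/def2-SVP to ωB97X-D/def2-SVP//B3LYP-D3(BJ)/def2-SVP, in electronic energy in the gas phase, moves the barrier, counted from the reactant at its lowest located minimum, by 0.6 kcal/mol, which counts as about the same.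

Last comes the medium. Going from the gas phase to a conductor-like polarizable continuum model of acetonitrile at B3LYP-D3(BJ)/def2-SVP, in electronic energy, moves the barrier, counted from the reactant at its lowest located minimum, by 0.5 kcal/mol, which counts as about the same, and going from the gas phase to the SMD (solvation model based on density) continuum model of acetonitrile at B3LYP-D3(BJ)/def2-SVP, in electronic energy, moves the barrier, counted from the reactant at its lowest located minimum, by 0.1 kcal/mol, which counts as about the same. For the second solvent, going from the gas phase to a conductor-like polarizable continuum model of toluene at B3LYP-D3(BJ)/def2-SVP, in electronic energy, moves the barrier, counted from the reactant at its lowest located minimum, by 0.3 kcal/mol, which counts as about the same, and going from the gas phase to the SMD (solvation model based on density) continuum model of toluene at B3LYP-D3(BJ)/def2-SVP, in electronic energy, moves the barrier, counted from the reactant at its lowest located minimum, by 0.2 kcal/mol, which counts as about the same.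

The path ends at the product `C=C[C@@H]([SiH3])C(C)(C)C`. The step has a reaction energy in electronic energy between the minima at the two ends of the path at B3LYP-D3(BJ)/def2-SVP in the gas phase that comes to 2.6 kcal/mol. It also has a reaction energy in electronic energy between the minima at the two ends of the path at ωB97M-V/def2-TZVP//B3LYP-D3(BJ)/def2-SVP in the gas phase that comes to 2.0 kcal/mol.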